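`c1ccc([CH:4]=[N+:9]=[N-:8])cc1.CC[C:3]#[CH:7]`

The diazo carbon C4 bears a phenyl group and one hydrogen, and it is joined to N9, which is joined to the terminal nitrogen N8. The alkyne has an ethyl group on C3 and a hydrogen on the terminal carbon C7. Written out, the step reads `c1ccc([CH:4]=[N+:9]=[N-:8])cc1.CC[C:3]#[CH:7]>>CC[C:3]1=[CH:7][C@H:4](c2ccccc2)[N:9]=[N:8]1`. As drawn, from left to right, this step is a 1,3-dipolar cycloaddition of a diazo compound to an alkyne. Two bonds form, C4-C7 and N8-C3. C4-N9 drops to a single bond, C7-C3 drops to a double bond, and C4 becomes a tetrahedral stereocentre. The product holds a ring of five atoms.

The forecaster reasoned that the alkyne carries no electron-withdrawing group and that the diazo compound must rely on its own high-lying occupied orbital. The barrier should therefore stand above those of additions to acrylate-type partners. The phenyl group would raise that orbital somewhat, while its conjugation would be partly lost on the way to the transition state. The forecaster expected an exothermic step because a carbon-carbon triple bond and the diazo double bonds give way to two new sigma bonds, a carbon-carbon double bond and a nitrogen-nitrogen double bond. That gain should be tempered because the product ring would not be aromatic.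

How high is the saddle point? From here on, unless something else is named, barriers are counted from the separated molecules and given in electronic energy, in the gas phase, at ωB97M-V/def2-TZVP//B3LYP-D3(BJ)/def2-SVP. The calculation arrives at a 16.9 kcal/mol barrier in electronic energy above the separated molecules at ωB97M-V/def2-TZVP//B3LYP-D3(BJ)/def2-SVP in the gas phase. The blind forecast of 19.0 kcal/mol for the barrier in electronic energy above the separated molecules at ωB97M-V/def2-TZVP//B3LYP-D3(BJ)/def2-SVP in the gas phase lies 2.1 kcal/mol over the calculated value.

That figure depends on where the count starts. The count may also start at the complex of the two partners, a minimum of its own. That zero carries a 20.4 kcal/mol barrier in electronic energy above the complex of the two partners at ωB97M-V/def2-TZVP//B3LYP-D3(BJ)/def2-SVP in the gas phase. The gap between the two zeros can be read at the level of the geometries as well. Counted from the complex of the two partners the barrier in electronic energy at B3LYP-D3(BJ)/def2-SVP in the gas phase is 4.8 kcal/mol higher than counted from the separated molecules. One caution: in a basis of this size each partner borrows the other's basis functions once the two are close, which lowers the complex and the transition state by a few kcal/mol against the separated molecules (basis-set superposition).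

The next question is the level of theory, with the structures left as they are. Level after level on the same structures (the saddle point and the minima on both sides, from B3LYP-D3(BJ)/def2-SVP), the barrier in electronic energy above the separated molecules in the gas phase reads 13.5 kcal/mol at B3LYP-D3(BJ)/def2-SVP, 19.0 kcal/mol at M06-2X/def2-TZVP, 17.3 kcal/mol at ωB97X-D/6-311+G(d,p) and 16.9 kcal/mol at ωB97M-V/def2-TZVP. Going from B3LYP-D3(BJ)/def2-SVP to M06-2X/def2-TZVP//B3LYP-D3(BJ)/def2-SVP, in electronic energy in the gas phase, raises the barrier, counted from the separated molecules, by 5.5 kcal/mol. Going from B3LYP-D3(BJ)/def2-SVP to ωB97X-D/6-311+G(d,p)//B3LYP-D3(BJ)/def2-SVP, in electronic energy in the gas phase, raises the barrier, counted from the separated molecules, by 3.8 kcal/mol.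

Continuum solvent models come last. Going from the gas phase to a conductor-like polarizable continuum model of acetonitrile at B3LYP-D3(BJ)/def2-SVP, in electronic energy, raises the barrier, counted from the separated molecules, by 1.7 kcal/mol. Going from the gas phase to the SMD (solvation model based on density) continuum model of acetonitrile at B3LYP-D3(BJ)/def2-SVP, in electronic energy, raises the barrier, counted from the separated molecules, by 1.2 kcal/mol. Going from the gas phase to the SMD (solvation model based on density) continuum model of toluene at B3LYP-D3(BJ)/def2-SVP, in electronic energy, moves the barrier, counted from the separated molecules, by 0.7 kcal/mol: the two values count as about the same.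

Where does the step lead? The path has a reaction energy of -44.4 kcal/mol in electronic energy between the minima at the two ends of the path at B3LYP-D3(BJ)/def2-SVP in the gas phase. The path also has a reaction energy of -49.8 kcal/mol in electronic energy between the minima at the two ends of the path at ωB97M-V/def2-TZVP//B3LYP-D3(BJ)/def2-SVP in the gas phase. The step has a reaction energy of -53.4 kcal/mol in electronic energy between the separate, relaxed molecules of the two sides at ωB97M-V/def2-TZVP//B3LYP-D3(BJ)/def2-SVP in the gas phase. The blind forecast of -38.0 kcal/mol for the reaction energy in electronic energy between the separate, relaxed molecules of the two sides at ωB97M-V/def2-TZVP//B3LYP-D3(BJ)/def2-SVP in the gas phase lies 15.4 kcal/mol over the calculated value.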